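At the reactant end of the path, before any bond has started to change, the step as drawn is `CCC[C:8]1=[CH:7][C@@H:2](C)[O:9][C:3](=O)[CH2:1]1>>CCC[C:8](/[CH:7]=[CH:2]\C)=[CH2:1].O=[C:3]=[O:9]`. As drawn, from left to right, this step is a retro-hetero-Diels-Alder loss of carbon dioxide from a 3,6-dihydro-2-pyranone to a diene. The reactant, `CCC[C:8]1=[CH:7][C@@H:2](C)[O:9][C:3](=O)[CH2:1]1`, is a six-membered ring of five carbon atoms and one oxygen atom. Going round it, the ring atoms run C1, C8, C7, C2, O9, C3 and back to C1. C1 is a methylene carbon and carries two hydrogens. C8 bears an unbranched propyl group and is joined to C7 by the one carbon-carbon double bond of the ring. C7 carries one hydrogen. C2 carries one hydrogen and one methyl group, and it is the stereocentre of the ring. O9 is the ring oxygen of a cyclic ester, and C3 is the carbonyl carbon of that ester, bonded to O9, to C1 and to an oxygen outside the ring.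

Two ring bonds break in this step: the carbon-carbon bond C1-C3 and the carbon-oxygen bond C2-O9. These two bonds flank O9-C3, so C3 and O9 leave the ring as one unit, taking the carbonyl oxygen with them. In that unit, O9-C3 rises to a double bond, and the product is carbon dioxide, `O=C=O`. The other four ring atoms remain as an open chain of carbons in the order C1, C8, C7, C2. Along this chain, C1-C8 rises to a double bond, C8-C7 drops to a single bond, and C7-C2 rises to a double bond. The result is the diene `[CH2:1]=[C:8](/[CH:7]=[CH:2]\C)CCC`. In it, C1 is a methylene end, C8 is an inner diene carbon bearing the propyl group, C7 is an inner diene carbon bearing one hydrogen, and C2 is the other end, bearing the methyl group and one hydrogen. The C7-C2 double bond is drawn cis, with C8 and the methyl group on the same side. C2 is a stereocentre on the left of the arrow and a doubly bonded carbon on the right. The propyl and methyl groups pass through the step as drawn with their own bonds unchanged, and all species are neutral.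

At B3LYP-D3(BJ)/def2-SVP in the gas phase: electronic energies, counted from the minimum at the reactant end of the path; a bond's progress is the share made of its change in Wiberg bond order between the path's two ends. This step's barrier is 40.3 kcal/mol and its reaction energy +2.2 kcal/mol. The saddle point in numbers: C1-C3 1.74 Å (bond order 0.65) and C2-O9 2.28 Å (bond order 0.22). The 494 steps of its class, computed alike, have a median of 53% for how far the two breaking bonds have come at the saddle point, and eight of ten lie between 50% and 56%; here it is 54% on the mean: this step lies inside that span. Halved at the median of their reaction energies, -0.4 kcal/mol, these steps show a median of 53% at the saddle points of the half with the lower reaction energies and of 54% in the other half: within a point of each other: in this class the two halves do not part; this step is of the half with the higher reaction energies. Over 167 classes computed alike the classes' saddle points lie at a median of 26% in the most downhill third of the classes, by their median reaction energies (-107.9 kcal/mol to -35.0 kcal/mol), of 39% in the middle third and of 51% in the third at the uphill end (-7.8 kcal/mol to +38.4 kcal/mol); this step's class, at -0.4 kcal/mol, stands in the last third; for related steps textbooks know this direction, the more downhill the earlier the saddle point, as the Hammond postulate. Over the steps of this step's class the bond in C1-C3's place is the further along at the saddle point in 0 of every 100, the one in C2-O9's place in 100; in 0 the two are level or no call can be made; in this step C2-O9 is the further along. In this step's class the bonds have come within 3 points of the class's median in eight of ten or more of the steps: so much to allow for on a next step of the class.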